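`[N-:3]=[N+:7]=[O:9].c1cncc([C:4]#[CH:6])c1`

Notes to self, on what "the barrier" means for this step. The ring to watch has five atoms: N3, N7 and O9 from one molecule, C4 and C6 from the other. The step as drawn: `[N-:3]=[N+:7]=[O:9].c1cncc([C:4]#[CH:6])c1>>c1cncc(-[c:4]2[o:9][n:7][n:3][cH:6]2)c1`. As drawn, from left to right, this step is a 1,3-dipolar cycloaddition of nitrous oxide to an alkyne.

Reading the drawing slowly. On the left, N3, N7 and O9 make a chain, with a formal negative charge on N3 and a formal positive charge on N7. The other molecule has a triple bond between C4 and C6, where C4 carries the pyridine ring and C6 carries the hydrogen. On the right, O9 is joined to C4 and N3 to C6. Two new bonds, O9-C4 and N3-C6, close the ring, and C4 keeps its pyridine ring as a substituent on the new five-membered ring.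

That much comes from the structures alone. What stays open? How high is the saddle point between these two ends? When I write "the barrier" in my notes, which number do I mean? If the geometries stay the same and only the level changes, what happens to that number? And where does the step end up in energy?

I need a convention to start from: unless something else is named, barriers are counted from the separated molecules and given in electronic energy, in the gas phase, at ωB97M-V/def2-TZVP//B3LYP-D3(BJ)/def2-SVP. On that convention, the calculation gives this saddle point a 28.9 kcal/mol barrier at ωB97M-V/def2-TZVP//B3LYP-D3(BJ)/def2-SVP in the gas phase, in electronic energy, above the separated molecules.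

Now the same structures, with the other levels side by side. With the saddle point and the minima on both sides kept as optimised at B3LYP-D3(BJ)/def2-SVP, the barrier in electronic energy above the separated molecules in the gas phase comes to 23.1 kcal/mol at B3LYP-D3(BJ)/def2-SVP, 26.3 kcal/mol at B3LYP-D3(BJ)/def2-TZVP, 29.0 kcal/mol at M06-2X/6-311+G(d,p), 31.8 kcal/mol at M06-2X/def2-TZVP and 28.9 kcal/mol at ωB97M-V/def2-TZVP.

Next, each shift against the level that produced the geometries, taken one at a time. With B3LYP-D3(BJ)/def2-SVP as the reference, B3LYP-D3(BJ)/def2-TZVP//B3LYP-D3(BJ)/def2-SVP gives a barrier, counted from the separated molecules, that is 3.2 kcal/mol higher, in electronic energy in the gas phase. For the next level, with B3LYP-D3(BJ)/def2-SVP as the reference, M06-2X/6-311+G(d,p)//B3LYP-D3(BJ)/def2-SVP gives a barrier, counted from the separated molecules, that is 5.9 kcal/mol higher, in electronic energy in the gas phase. And for the remaining one, with B3LYP-D3(BJ)/def2-SVP as the reference, M06-2X/def2-TZVP//B3LYP-D3(BJ)/def2-SVP gives a barrier, counted from the separated molecules, that is 8.7 kcal/mol higher, in electronic energy in the gas phase.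

Where does the step lead? The geometry's own level gives a reaction energy of -41.4 kcal/mol at B3LYP-D3(BJ)/def2-SVP in the gas phase, in electronic energy, between the minima at the two ends of the path. The home level gives a reaction energy of -43.3 kcal/mol at ωB97M-V/def2-TZVP//B3LYP-D3(BJ)/def2-SVP in the gas phase, in electronic energy, between the minima at the two ends of the path.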